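`CC(C)Oc1ccc[c:5]([O:4][C:7](C)=[S:9])c1`

At the top of this step, what holds the ring carbon C5: O4, S9, or both in equal measure? Start from the drawing: `CC(C)Oc1ccc[c:5]([O:4][C:7](C)=[S:9])c1>>CC(C)Oc1ccc[c:5]([S:9][C:7](C)=[O:4])c1`. The step drawn here, read from left to right, is a 1,3 shift of an aryl group from oxygen to sulfur in O-aryl thiono compounds. On the left, C5 belongs to the ring and is bonded to O4; O4 is bonded to C7, and C7 carries a methyl group and a double bond to S9. On the right, C5 is bonded to S9, S9 is bonded to C7, and C7 keeps its methyl group and holds O4 by a double bond. An isopropoxy group stands meta to C5 on the ring. So what must change? C5-S9 forms and C5-O4 breaks, while O4-C7 rises to a double bond and C7-S9 drops to a single bond.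

Now go to the saddle point between the two structures, which carries a single imaginary frequency of 566i cm-1. Which bond carries the motion there? Of the stretching of the two forming and breaking bonds in the imaginary mode, C5-O4 makes up 73%. How long are the two bonds at C5? You begin with C5-O4 measuring 1.39 Å at the reactant end of the path. The optimised structure of the saddle point has lengths of 2.31 Å for C5-S9 and 1.88 Å for C5-O4 at the transition state. You finish with C5-S9 measuring 1.78 Å at the product end of the path.

How far has each bond come? The bond orders are of Wiberg's kind, in the IAO basis and the charges are IAO charges, at B3LYP-D3(BJ)/def2-SVP. C5-S9 has covered 52% of the way to its product bond order at the transition state, and C5-O4 has covered 56% of the way to its product bond order. Now you can answer the opening question: at the transition state, C5-O4 and C5-S9 are about equally far along. And the two bonds at C7? Here the calculation has O4-C7 with a bond order of 1.50 at the transition state and C7-S9 with a bond order of 1.37. Where on the path does that put the saddle point? This is a central transition state, and along the path the bonds change in one stage.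

Which of the two heteroatoms gathers electrons on the way up? For oxygen, the calculation sets a charge of -0.28 e on O4 at the reactant end of the path beside a charge of -0.35 e on O4 at the transition state. For sulfur, it sets a charge of -0.15 e on S9 at the reactant end of the path beside a charge of -0.06 e on S9 at the transition state.

How high is the climb? What follows is electronic energy at ωB97M-V/def2-TZVP on geometries from B3LYP-D3(BJ)/def2-SVP in the gas phase, with each barrier counted from the reactant at its lowest located minimum, wherever nothing else is named. The calculation gives a barrier that comes to 44.0 kcal/mol in electronic energy above the reactant at its lowest located minimum at ωB97M-V/def2-TZVP//B3LYP-D3(BJ)/def2-SVP in the gas phase. Does a polar continuum around the molecule alter that? The barrier, counted from the reactant at its lowest located minimum, moves by 0.3 kcal/mol on the way from the gas phase into the SMD (solvation model based on density) continuum model of acetonitrile, at B3LYP-D3(BJ)/def2-SVP, in electronic energy: the two values count as about the same. And where does the step end? The step closes with a -12.8 kcal/mol reaction energy in electronic energy between the reactant and the product, each at its lowest located minimum at ωB97M-V/def2-TZVP//B3LYP-D3(BJ)/def2-SVP in the gas phase.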